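`CC1(C)C[C:5](=[O:1])CC(C)(C)N1Cl.[RuH:3]<-1<-2<-3<-4<-5<-6([N](S(=O)(=O)C)CC[NH2:6]6)<-[cH]6[cH]5[cH]1[cH]2[cH]4[cH]63`

A: Our organic partner is a chlorinated tetramethylpiperidinone, a six-membered ring ketone with O1 on C5, a chlorine on the ring nitrogen and a pair of methyl groups on each carbon beside that nitrogen. Where is it bound? In the drawing, no bond ties it to the ruthenium complex, and O1 has C5 as its only neighbour.

B: Then show me the whole step.

A: Here is the ketone beside a ruthenium hydride: `CC1(C)C[C:5](=[O:1])CC(C)(C)N1Cl.[RuH:3]<-1<-2<-3<-4<-5<-6([N](S(=O)(=O)C)CC[NH2:6]6)<-[cH]6[cH]5[cH]1[cH]2[cH]4[cH]63>>CC1(C)C[CH:5]([OH:1])CC(C)(C)N1Cl.[Ru:3]<-1<-2<-3<-4<-56(<-[cH]7[cH]1[cH]2[cH]3[cH]4[cH]75)[NH:6]CC[N]6S(=O)(=O)C`.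

B: What kind of step is this?

A: What happens here is the reduction of a carbonyl group by a ruthenium hydride and the amine bound beside it.

B: What sits on the metal?

A: At the start Ru3 bears benzene and a mesylated ethylenediamine. Ru3 also carries the hydride H3, and N6, the amine nitrogen of that diamine, carries H6.

B: Which bonds change?

A: By the drawing, C5-H3 and O1-H6 form, and Ru3-H3 and N6-H6 break.

B: And the method?

A: Behind the structures and energies stands a neural network potential named OrbMol v2. Now tell me about the forecast.

B: The forecaster saw the structures, the type of step, the method and a remark on the start, but no number. The forecaster saw H3 on Ru3 and the acidic H6 on N6 as a neighbouring pair, suited to a concerted delivery to the carbonyl with the ketone staying off the metal. It judged the hydride only moderately rich, as benzene donates weakly and the mesyl group draws electron density through the amide nitrogen, though it reasoned that this same group steadied the amido product. It reasoned that C5 gained from the six-membered ring relaxing towards tetrahedral geometry and from the distant nitrogen-chlorine unit, while the gem-dimethyl groups hindered approach only mildly. It took the start for a hydrogen-bonded complex of H6 and O1, which spared the cost of bringing the partners together, and on that ground it expected a modest barrier. The forecaster expected hydride transfer to lead and proton transfer to follow almost without a separate event, with Ru3-H3 stretched moderately and C5-H3 still long at the transition state. It weighed the new carbon-hydrogen bond against the lost hydride and a strained unsaturated metal centre, and with the alcohol still hydrogen-bonded to the amido nitrogen it expected the energies to come out nearly balanced, slightly downhill.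

A: What did the calculation find for the moving hydrogens?

B: At the saddle point C5-H3 is 1.22 Å, and Ru3-H3 is 1.90 Å at the saddle point. At the saddle point O1-H6 is 1.30 Å, and N6-H6 is 1.19 Å in the transition structure. The hydride still bridges metal and carbon at the transition state, nearer to carbon, while the proton is on the move.

A: And the rest of the geometry?

B: O1-C5 is 1.33 Å at the saddle, and at the saddle point Ru3-N6 measures 2.08 Å. The angle Ru3-H3-C5 measures 151° at the saddle, and at the saddle point the angle N6-H6-O1 comes to 168°.

A: What about the ends of the path?

B: Bond lengths at the start and the end are left out, as too few were checked. The two drawn molecules make up one complex at the start and at the end.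

A: Is the path one event?

B: A stop on the way, at an ion pair in which only the hydride has moved, is not ruled out by this method, and it would mean a second saddle point.

A: Now the energies.

B: OrbMol v2 aims to copy ωB97M-V/def2-TZVPD; a small network taught at that level on like steps corrected the electronic energies.

A: Which term stays out?

B: Zero-point energy is missing from the electronic energies, while a hydrogen moves in this step.

A: Where is the zero?

B: Values are gas-phase electronic energy, counted from the first minimum. The path opens with a climb of 17.1 kcal/mol to the saddle point. The start is one located arrangement of the partners, in one conformer, which need not be the lowest. The step ends 6.3 kcal/mol above its start, which leaves a barrier that comes to 10.8 kcal/mol for the way back. Only this one step of the cycle was computed.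

A: How did the forecast fare on energy?

B: On the barrier the forecaster named 9.0 kcal/mol, which is 8.1 kcal/mol too low. On the end minus the start the forecaster offered -1.0 kcal/mol, which is 7.3 kcal/mol too low.

A: And on the geometry?

B: On C5-H3 in the transition state the forecaster said 1.50 Å, which is 0.28 Å too long. The guess for Ru3-H3 at the transition state, 1.74 Å, proved 0.16 Å too short.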